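In `Clc1ccccc1[CH2:7]/[CH:2]=[CH:1]\[CH:4]=[CH2:8]>>Clc1ccccc1/[CH:7]=[CH:2]/[CH:1]=[CH:4]\[CH3:8]` one bond has to be made, H7-C8, and one has to be broken, H7-C7.

The step drawn here, read from left to right, is a [1,5]-sigmatropic hydrogen shift.

What is the reactant? It is a benzene ring with two substituents on neighbouring ring carbons: a chlorine atom and a chain of five carbons, attached through C7. The chain runs C7, C2, C1, C4, C8.

What sits at each of these atoms? C7 is a methylene carbon: it is bonded to the ring, to C2 and to two hydrogens, and H7 is one of the two. C2, C1 and C4 each bear one hydrogen. C8 is a methylene end, bonded to C4 and to two hydrogens. The chlorine atom stands on the ring carbon next to the one that carries C7.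

Where are the double bonds of the chain? There are two, C2-C1 and C4-C8, joined by the single bond C1-C4. As drawn, C7 and C4 stand cis across C2-C1.

Where does H7 end up? It starts on C7, at one end of the chain, and finishes on C8, at the other end. Three carbons lie between these two atoms: C2, C1 and C4.

What happens to the bonds between those carbons? C7-C2 rises to a double bond and C1-C4 rises to a double bond. C2-C1 drops to a single bond and C4-C8 drops to a single bond. No bond of the ring or of the chlorine atom is among the changes.

What is new in the product? C8 is now a methyl group, with the former H7 as its third hydrogen, and C7 bears one hydrogen beside the ring. As drawn, the ring and C1 stand trans across C7-C2, and C2 and C8 stand cis across C1-C4.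

In this class one molecule passes through the saddle point; level, geometries and harmonic frequencies: B3LYP-D3(BJ)/def2-SVP; an ideal gas, 298.15 K, 1 atm; barriers count from the reactant at its lowest located minimum. From electronic to Gibbs free energy a barrier adds three changes: zero-point energy, thermal enthalpy, and entropy times minus the temperature. In electronic energy 31.5 kcal/mol, in free energy 29.4 kcal/mol: this reaction's correction comes to -2.1 kcal/mol. 610 reactions of the class are counted: their median correction is -1.9 kcal/mol, and four of five run from -2.9 kcal/mol to -1.1 kcal/mol; here it lies inside that range. For a further reaction of the class: its electronic barrier less 1.9 kcal/mol, margin 1.0 kcal/mol: enough in at least four of five counted reactions. What the median correction gives here, 29.6 kcal/mol, misses the computed 29.4 kcal/mol by 0.2 kcal/mol: inside the margin.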